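`C[C@@H]1[C@@H]([Si](C)(C)C)[C@@H:9]2[CH:8]=[N:7][C@H:2]1[N:5]=[N:4]2`

In the bicyclic reactant, C9 is bonded to C8, to N4 and to the ring carbon that carries the trimethylsilyl group, while C2 is bonded to N7, to N5 and to the ring carbon that carries the methyl group. C8 and N7 share a double bond, and so do N4 and N5, the two atoms of the bridge between C9 and C2. The step as drawn is `C[C@@H]1[C@@H]([Si](C)(C)C)[C@@H:9]2[CH:8]=[N:7][C@H:2]1[N:5]=[N:4]2>>C[C@@H]1[C@@H]([Si](C)(C)C)[CH:9]=[CH:8][N:7]=[CH:2]1.[N:4]#[N:5]`. As drawn, from left to right, this step is a retro-Diels-Alder loss of dinitrogen from the bicyclic adduct of an azine and an alkene. Two bonds break, C9-N4 and N5-C2, and N4 and N5 leave as dinitrogen. In the ring that stays behind, C9-C8 rises to a double bond, N7-C8 drops to a single bond and C2-N7 rises to a double bond; in the departing dinitrogen, N4-N5 rises to a triple bond.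

From these structures the forecaster reasoned that the silyl group on the carbon next to C9 would stabilise positive or radical character at C9. The forecaster argued, mistakenly, that the ring nitrogen N7 would make C2 less willing to accumulate electron density; an electronegative imine nitrogen tends instead to help a neighbouring carbon take it up. The forecaster concluded that C9-N4 would lengthen ahead of N5-C2. The forecaster expected an early transition state since it pictured a strongly exothermic loss of dinitrogen. The path should run in one stage with no intermediate or shoulder. The forecaster reasoned that the departing dinitrogen would lower the barrier.

The bonds to look at along the path are C9-N4 and N5-C2. By bond order is meant the Wiberg bond order in the IAO basis. Barriers are counted from the minimum at the reactant end of the path; unless something else is named they are given in electronic energy, in the gas phase, at B3LYP-D3(BJ)/def2-SVP. For the atoms C9, N4, N5 and C2, the calculation finds that at 4% of the stretch of the path in which the bonds change the electronic energy at B3LYP-D3(BJ)/def2-SVP in the gas phase is 2.4 kcal/mol above the minimum at the reactant end of the path, with C9-N4 at 1.60 Å (bond order 0.85), N5-C2 at 1.58 Å (0.87).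

Where does the transition state lie? The transition state lies at 29% of the stretch of the path in which the bonds change. Regarding its position, the blind forecast that the transition state would be early does not hold: the two breaking bonds have made 41% of their change in bond order at the transition state, on average: by that measure (under 40% early, over 60% late) it is central; where it lies on the way, in per cent of the stretch, is another measure.

Do C9-N4 and N5-C2 change together or one after the other? At the transition state, C9-N4 and N5-C2 are about equally far along. On the sequence of these two bonds, the blind forecast that C9-N4 would change before N5-C2 along the path stays open: the calculation does not settle it.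

How high is the climb? The calculation gives a barrier of 12.8 kcal/mol in electronic energy above the minimum at the reactant end of the path at ωB97M-V/def2-TZVP//B3LYP-D3(BJ)/def2-SVP in the gas phase. The path's own profile has a barrier of 9.4 kcal/mol in electronic energy above the minimum at the reactant end of the path at B3LYP-D3(BJ)/def2-SVP in the gas phase. The blind forecast of 25.0 kcal/mol for the barrier in electronic energy above the minimum at the reactant end of the path at B3LYP-D3(BJ)/def2-SVP in the gas phase lies 15.6 kcal/mol over the calculated value. The blind forecast that the path would run in one stage holds: the path has a single stage.

Further on, the atoms to look at are again C9 and C2, where at 96% of the stretch of the path in which the bonds change the electronic energy at B3LYP-D3(BJ)/def2-SVP in the gas phase is 17.5 kcal/mol below the minimum at the reactant end of the path, with C9-N4 at 2.55 Å (bond order 0.05), N5-C2 at 2.46 Å (0.06). At 96% of that stretch the path is not yet at its end: the energy there lies 13.1 kcal/mol above the minimum at the product end of the path. The step has a -30.6 kcal/mol reaction energy in electronic energy between the minima at the two ends of the path at B3LYP-D3(BJ)/def2-SVP in the gas phase.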